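Two bonds have to be made in `CC[C:5]#[N+:6][O-:2].FC(F)(F)Oc1ccc([C:1]#[N:9])cc1>>CC[c:5]1[n:6][o:2][c:1](-c2ccc(OC(F)(F)F)cc2)[n:9]1`: C5-N9 and O2-C1. Nothing is drawn as breaking. On the left, C5 carries the ethyl group and is tied by a triple bond to N6, and N6 is joined to O2; N6 bears the formal positive charge and O2 the formal negative one. The other molecule holds its cyano group on a benzene ring, with C1 tied by a triple bond to N9, and the trifluoromethoxy group stands on the ring carbon opposite the one that bears C1. As drawn, from left to right, this step is a 1,3-dipolar cycloaddition of a nitrile oxide to a cyano group.

On the right the atoms stand in one ring, read round as C5, N6, O2, C1 and N9. The ethyl group stays on C5, and the benzene ring with its trifluoromethoxy group stays on C1. The two triple bonds of the left side, C5-N6 and N9-C1, are ring bonds there, and N6-O2 is a ring bond too.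

The path is now followed from the reactant end to the product end, and energies and bond orders come into it. Unless something else is named, an energy here is an electronic energy at B3LYP-D3(BJ)/def2-SVP in the gas phase and a barrier is counted from the complex of the two partners. Bond orders are Wiberg bond orders in the IAO basis.

The atoms to watch are C5 and N9, and O2 and C1. Where do they stand on the way up to the transition state? Once 25% of the stretch of the path in which the bonds change lies behind, the electronic energy at B3LYP-D3(BJ)/def2-SVP in the gas phase has come to 18.2 kcal/mol above the complex of the two partners; C5-N9 measures 2.11 Å (bond order 0.24), O2-C1 measures 2.29 Å (0.18).

Where does the transition state itself lie? The transition state lies at 30% of the stretch of the path in which the bonds change.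

How high is that pass? The calculation finds an 18.5 kcal/mol barrier above the complex of the two partners, in electronic energy at B3LYP-D3(BJ)/def2-SVP in the gas phase. A second computed value for the same transition state is a 19.6 kcal/mol barrier above the complex of the two partners, in electronic energy at ωB97M-V/def2-TZVP//B3LYP-D3(BJ)/def2-SVP in the gas phase.

How far have the two forming bonds come at this transition state? Early or late is judged here by the bond orders: on average the two forming bonds have come 22% of their way at the transition state (early under 40%, late over 60%), which makes it early; the place on the way, in per cent of the stretch, is a second measure.

Along the path the bonds change in one stage. The bonds to look at next are C5-N9 and O2-C1 once more, now on the other side of the transition state. Where do they stand on the way down? Once 74% of the stretch of the path in which the bonds change lies behind, the electronic energy at B3LYP-D3(BJ)/def2-SVP in the gas phase has come to 12.6 kcal/mol below the complex of the two partners; C5-N9 measures 1.48 Å (bond order 1.04), O2-C1 measures 1.82 Å (0.70). At 74% of that stretch the path is not yet at its end: the energy there lies 35.9 kcal/mol above the minimum at the product end of the path. The computed step has a reaction energy of -48.5 kcal/mol between the minima at the two ends of the path, in electronic energy at B3LYP-D3(BJ)/def2-SVP in the gas phase.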